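Question: in the step `C[C:6]#[N+:5][S-:1].CC[C:9]#[C:3]C(=O)OC>>CC[c:9]1[s:1][n:5][c:6](C)[c:3]1C(=O)OC`, which bonds between the labelled atoms have to be made and broken, and what barrier does the step have?

The step drawn here, read from left to right, is a 1,3-dipolar cycloaddition of a nitrile sulfide to an alkyne.

Two bonds have to be made, C6-C3 and S1-C9. Nothing has to be broken outright: the two other bonds that change are the triple bonds C6-N5 and C3-C9, and each stays in place as a bond between its two atoms, though neither is a triple bond in the product. The bond S1-N5 is present on both sides of the arrow.

The nitrile sulfide `C[C:6]#[N+:5][S-:1]` is a chain with N5 in the middle. C6 carries a methyl group and is triply bonded to N5, which bears the formal positive charge. N5 is singly bonded to S1, which bears the formal negative charge and has no other neighbour. The two atoms that react in this molecule are its ends, C6 and S1.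

The alkyne `CC[C:9]#[C:3]C(=O)OC` has its triple bond inside the chain, and neither alkyne carbon bears a hydrogen. C9 carries an ethyl group, and C3 carries the methyl ester group through its carbonyl carbon. The two alkyne carbons therefore differ, and the drawing fixes the pairing: S1 bonds to the ethyl-bearing C9, and C6 bonds to the ester-bearing C3.

The product `CC[c:9]1[s:1][n:5][c:6](C)[c:3]1C(=O)OC` has one new five-membered ring, made of S1, N5, C6, C3 and C9 and closed by the two new bonds. It is drawn with the formal charges gone, and each ring carbon keeps its substituent.

Electronic energies in the gas phase, barriers from the separated molecules; both levels on geometries from B3LYP-D3(BJ)/def2-SVP. This step's barrier reads 11.4 kcal/mol at B3LYP/def2-SVP and 3.0 kcal/mol at B3LYP-D3(BJ)/def2-SVP, a move by -8.4 kcal/mol. The class's own record, 298 steps computed alike: a median move of -8.1 kcal/mol, eight of ten from -10.0 kcal/mol to -6.1 kcal/mol: this step lies inside that span. In eight of ten or more of these steps the class's median, added to the barrier at B3LYP/def2-SVP, gave the barrier at B3LYP-D3(BJ)/def2-SVP to within 2.0 kcal/mol: on a next step of the class computed alike allow for that much. For this step too the sum came within the allowance: 3.3 kcal/mol, 0.3 kcal/mol from its barrier at B3LYP-D3(BJ)/def2-SVP.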